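`[OH+]=C([C:4](Cl)=[CH2:1])/[CH:6]=[CH:7]/F`

Which atoms of this cation react in the step drawn, what does each of them carry, and which bonds change between them?

Chlorine sits on C4 and fluorine sits on C7 in the reaction as drawn, `[OH+]=C([C:4](Cl)=[CH2:1])/[CH:6]=[CH:7]/F>>OC1=[CH:6][C@H:7](F)[CH2:1][C+:4]1Cl`. The step drawn here, read from left to right, is a Nazarov cyclisation.

The reactant is a protonated ketone. Its central carbon, which has no label, is double-bonded to an oxygen that bears one hydrogen and the formal positive charge, and it links two alkenyl arms. One arm starts at C4, which bears the chlorine and no hydrogen and is double-bonded to C1, a methylene end. The other arm starts at C6, which bears one hydrogen and is double-bonded to C7, and C7 bears one hydrogen along with the fluorine.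

The two ends of the arms, C1 and C7, are the atoms that meet. C1-C7 forms, and no bond breaks. C1-C4 drops to a single bond, and C6-C7 drops to a single bond. The carbon-oxygen bond is drawn double in the reactant and single in the product.

The product holds a new five-membered ring of carbon atoms. The central carbon now carries a hydroxyl group and a double bond to C6. C7 is a ring carbon with its hydrogen, its fluorine and a configuration drawn as defined. C1 is a ring methylene, and C4 bears the chlorine and the formal positive charge.

Electronic energies in the gas phase, barriers from the reactant at its lowest located minimum; both levels on geometries from B3LYP-D3(BJ)/def2-SVP. -0.1 kcal/mol: by so much this step's barrier moves from M06-2X/def2-TZVP, 20.2 kcal/mol, to ωB97M-V/def2-TZVP, 20.1 kcal/mol. Of its class 130 steps are computed alike: for them that move has a median of -0.7 kcal/mol, and eight of ten lie between -1.4 kcal/mol and -0.2 kcal/mol: this step lies over the upper end of that span. A next step of this class computed alike: its barrier at M06-2X/def2-TZVP plus the class's median, give or take 0.7 kcal/mol, is what to expect at ωB97M-V/def2-TZVP: it held in eight of ten or more of these steps. On this step itself 20.2 kcal/mol with the median added gives 19.5 kcal/mol, 0.6 kcal/mol from the 20.1 kcal/mol at ωB97M-V/def2-TZVP: within that allowance; the allowance is the longer of the span's two sides, so a step beyond the span's nearer end can still lie within the allowance; with nothing added the two barriers lie 0.1 kcal/mol apart; this step is one of the 130 steps counted.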